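The chloro member: `C[SiH:2](C)[CH2:9]/[CH:1]=[CH:6]/Cl>>C[SiH:2](C)[C@H:6](Cl)[CH:1]=[CH2:9]`

The isobutyl member: `CC(C)C/[CH:6]=[CH:1]/[CH2:9][SiH:2](C)C>>CC(C)C[C@H:6]([CH:1]=[CH2:9])[SiH:2](C)C`

The two reactions shown share their class: either one, taken from left to right as drawn, is a 1,3-silyl shift of an allylsilane.

One group is swapped: the chloro member has a chlorine atom on C6, and the isobutyl member has an isobutyl group there. On the left-hand side, each member is an open chain. Silicon Si2, carrying two methyl groups and a hydrogen, is bonded to the methylene carbon C9; C9 is joined to C1, and C1 is double-bonded to C6. On the right-hand side, Si2 is bonded to C6, and C9 is the terminal methylene carbon of a vinyl group attached to C6 through C1. C6 is drawn there as a stereocentre. The Si2-C6 bond forms as a new bond, and the Si2-C9 bond is lost. C1-C6 drops to a single bond, and C9-C1 rises to a double bond. The swapped group stands directly on C6 on both sides, so it sits on an atom whose bonds change. On the left, C6 is two atoms from the silicon-bearing carbon C9; on the right, C6 bears Si2 itself. Chlorine is bonded to C6 directly, and the isobutyl group is bonded through its own methylene carbon.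

Two reaction energies within 1.0 kcal/mol of each other are too close to call; otherwise the more negative one is named as the lower; both reaction energies are defined alike: the difference between the reactant and the product, each at its lowest located minimum, with the left-hand side subtracted; the reaction energies compared are electronic ones, from the single level B3LYP-D3(BJ)/def2-SVP; reactants and products keep their gas-phase structures, and the solvent model is applied to these in a single-point calculation.

In the gas phase the chloro member shows a reaction energy of 1.0 kcal/mol, the isobutyl member one of 3.2 kcal/mol, so that the chloro member lies 2.2 kcal/mol lower.

The chloro member has a reaction energy of 0.7 kcal/mol in a conductor-like polarizable continuum model of acetonitrile, the isobutyl member one of 3.2 kcal/mol: a difference of 2.5 kcal/mol, and the chloro member lies lower.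

The difference, the isobutyl member's reaction energy less the chloro member's, is itself a reaction energy: that of a formal exchange, the isobutyl member's reaction run forwards and the chloro member's run backwards.

As the medium changes, the chloro member's reaction energy shifts by -0.3 kcal/mol, the isobutyl member's by 0.0 kcal/mol; the difference between the two changes by 0.3 kcal/mol, from +2.2 kcal/mol to +2.5 kcal/mol.

For this class the count runs over 253 pairs, which draw on 195 reactions: one reaction energy shifts by 0.1 kcal/mol and a pair's difference by 0.2 kcal/mol (median sizes); in eight pairs out of ten the difference changes by 0.5 kcal/mol at most; a lower member can be named in the gas phase in 141 pairs: in the conductor-like model of acetonitrile the same member is lower in 130, the other in none, and the call is too close in 11; this pair was itself counted for the class.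

If a further pair from the class is to be judged, carry the difference in the gas phase over unchanged; eight times out of ten the difference in the conductor-like model of acetonitrile lies within 0.5 kcal/mol of that; the lower member stays the lower in 130 of 141 pairs that can be ranked; for a single reaction energy the median shift, 0.1 kcal/mol, is not above the 0.2 kcal/mol by which a difference changes; whether the continuum model is right in itself, these counts do not say.

The rule, applied to this pair, misses by 0.3 kcal/mol, within the 0.5 kcal/mol allowed; in the gas phase as in the conductor-like model of acetonitrile, the lower reaction energy belongs to the chloro member.

How often such an estimate holds was counted on some computed cases of the class; for further cases it may hold less often.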